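`FC(F)(F)[C:9](C(F)(F)F)=[O+:6][O-:1].Fc1c(F)c(F)c(C[OH:3])c(F)c1F`

Two bonds have to be made and one broken: C9-O3 and O1-H3 form, and O3-H3 breaks, in `FC(F)(F)[C:9](C(F)(F)F)=[O+:6][O-:1].Fc1c(F)c(F)c(C[OH:3])c(F)c1F>>Fc1c(F)c(F)c(C[O:3][C:9](C(F)(F)F)(C(F)(F)F)[O:6][OH:1])c(F)c1F`. On the left, the carbonyl oxide `[O-:1][O+:6]=[C:9](C(F)(F)F)C(F)(F)F` has a middle oxygen, O6, with a positive formal charge, double-bonded to C9, and an end oxygen, O1, with a negative formal charge. C9 carries two trifluoromethyl groups and no hydrogen. The alcohol `[OH:3]Cc1c(F)c(F)c(F)c(F)c1F` has a six-membered carbon ring with five fluorines on it. A methylene group joins that ring to O3, and O3 holds H3. As drawn, from left to right, this step is an addition of the O-H bond of a single water or alcohol molecule across a carbonyl oxide, computed in the gas phase.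

On the right, in `[OH:1][O:6][C:9]([O:3]Cc1c(F)c(F)c(F)c(F)c1F)(C(F)(F)F)C(F)(F)F`, C9 has four single bonds: to O3, to O6 and to the two trifluoromethyl carbons. The drawn charges are gone, O1 now carries the former H3, and O6 links C9 to O1. C9-O6 drops to a single bond. So the old alcohol oxygen ends up on carbon and its hydrogen ends up on the end oxygen of the chain. Nothing changes in the ring or the trifluoromethyl groups as drawn.

A working chemist asks of the calculation where the barrier stands and how high it is. Unless the sentence names something else, read every energy as electronic energy at B3LYP-D3(BJ)/def2-SVP in the gas phase and every barrier as measured from the complex of the two partners. Bond orders are Wiberg bond orders in the IAO basis. The path has a single stage.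

Where does the transition state lie along this path? 41% of the stretch of the path in which the bonds change lies before the transition state. O3 is the atom to watch there, the one that has to trade H3 for C9: 41% into the stretch of the path in which the bonds change, the electronic energy at B3LYP-D3(BJ)/def2-SVP in the gas phase stands at 4.5 kcal/mol above the complex of the two partners; C9-O3 is 2.00 Å long (bond order 0.33), O1-H3 is 1.58 Å long (0.20), O3-H3 is 1.04 Å long (0.66).

How high is the climb to that point? The climb comes out as a barrier of 4.5 kcal/mol at B3LYP-D3(BJ)/def2-SVP in the gas phase, in electronic energy, above the complex of the two partners. Beside it stands a barrier of 4.6 kcal/mol at ωB97M-V/def2-TZVP//B3LYP-D3(BJ)/def2-SVP in the gas phase, in electronic energy, above the complex of the two partners.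

How far have the bonds come at the transition state? Early or late is judged here by the bond orders: on average the three forming and breaking bonds have come 25% of their way at the transition state (early under 40%, late over 60%), which makes it early; the place on the way, in per cent of the stretch, is a second measure. Two of the bonds share H3: O1-H3 forms and O3-H3 breaks. At the transition state, O1-H3 and O3-H3 are about equally far along.

Then the eye goes back to C9-O3: 99% into the stretch of the path in which the bonds change, the electronic energy at B3LYP-D3(BJ)/def2-SVP in the gas phase stands at 34.6 kcal/mol below the complex of the two partners; C9-O3 is 1.44 Å long (bond order 0.95), O1-H3 is 0.98 Å long (0.79), O3-H3 is 1.82 Å long (0.07). The point at 99% of that stretch is not the path's end: its energy stands 10.1 kcal/mol above the minimum at the product end of the path. The calculation gives a -44.7 kcal/mol reaction energy at B3LYP-D3(BJ)/def2-SVP in the gas phase, in electronic energy, between the minima at the two ends of the path.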